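Take the reaction as drawn, `C=CC[N:5]=[N+:2]=[N-:3].CC/[CH:1]=[CH:8]/C>>C=CC[N:5]1[N:2]=[N:3][C@H:1](CC)[C@H:8]1C`, and look at the reacting atoms. N5 carries the allyl group, C1 the ethyl group and C8 the methyl group, while N3 is the terminal nitrogen of the azide and bears no group at all. As drawn, from left to right, this step is a 1,3-dipolar cycloaddition of an azide to an alkene. N5-C8 and N3-C1 form, N5-N2 drops to a single bond and C8-C1 drops to a single bond, so a five-membered ring closes.

What would you predict from this alone? From these structures one would expect a poor frontier-orbital match in both directions. The forecaster reasoned that an alkene with only alkyl groups should offer neither a low empty orbital nor a high filled one. The alkyl groups on C1 and C8 should add to the barrier at both forming bonds. The forecaster reasoned that trading two pi bonds for two sigma bonds should release energy, but the ring and its adjacent substituents should limit the gain.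

So how high is the barrier? Unless something else is named, barriers are counted from the separated molecules and given in electronic energy, in the gas phase, at ωB97M-V/def2-TZVP//B3LYP-D3(BJ)/def2-SVP. The climb to the saddle point comes out as a 20.6 kcal/mol barrier above the separated molecules, in electronic energy at ωB97M-V/def2-TZVP//B3LYP-D3(BJ)/def2-SVP in the gas phase. On the height of this climb, the blind forecast of 22.0 kcal/mol for the barrier in electronic energy above the separated molecules at ωB97M-V/def2-TZVP//B3LYP-D3(BJ)/def2-SVP in the gas phase turned out 1.4 kcal/mol too high, which counts as a hit.

Now change the kind of energy, one term at a time. What does zero-point energy do? You arrive at a 21.6 kcal/mol barrier above the separated molecules, in electronic energy with zero-point energy at ωB97M-V/def2-TZVP//B3LYP-D3(BJ)/def2-SVP in the gas phase. Enthalpy is the next rung, and there you find a 21.0 kcal/mol barrier above the separated molecules, in enthalpy at ωB97M-V/def2-TZVP//B3LYP-D3(BJ)/def2-SVP in the gas phase. Free energy comes after that, and here you meet a 34.5 kcal/mol barrier above the separated molecules, in free energy (harmonic, 1 atm) at ωB97M-V/def2-TZVP//B3LYP-D3(BJ)/def2-SVP in the gas phase. The treatment of low modes then gives a 35.1 kcal/mol barrier above the separated molecules, in free energy (low modes after Grimme, 1 atm) at ωB97M-V/def2-TZVP//B3LYP-D3(BJ)/def2-SVP in the gas phase.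

A standard state is the reference concentration at which a free energy is quoted, and for dissolved molecules that reference is the molar one. On that footing the calculation arrives at a 32.6 kcal/mol barrier above the separated molecules, in free energy (harmonic, 1 M) at ωB97M-V/def2-TZVP//B3LYP-D3(BJ)/def2-SVP in the gas phase. With the low modes after Grimme, you have a 33.2 kcal/mol barrier above the separated molecules, in free energy (low modes after Grimme, 1 M) at ωB97M-V/def2-TZVP//B3LYP-D3(BJ)/def2-SVP in the gas phase.

What if you keep the geometries and change the level? Level after level on the same structures (the saddle point and the minima on both sides, from B3LYP-D3(BJ)/def2-SVP), the barrier in electronic energy above the separated molecules in the gas phase reads 13.7 kcal/mol at B3LYP-D3(BJ)/def2-SVP, 18.3 kcal/mol at B3LYP-D3(BJ)/def2-TZVP, 13.7 kcal/mol at PBE0-D3(BJ)/def2-SVP, 17.8 kcal/mol at ωB97X-D/def2-SVP and 20.6 kcal/mol at ωB97M-V/def2-TZVP. How far does each one move from the level of the geometry? Set against B3LYP-D3(BJ)/def2-SVP, B3LYP-D3(BJ)/def2-TZVP//B3LYP-D3(BJ)/def2-SVP raises the barrier, counted from the separated molecules, by 4.6 kcal/mol; both barriers are in electronic energy in the gas phase. And the other two functionals? Set against B3LYP-D3(BJ)/def2-SVP, ωB97X-D/def2-SVP//B3LYP-D3(BJ)/def2-SVP raises the barrier, counted from the separated molecules, by 4.1 kcal/mol; both barriers are in electronic energy in the gas phase. Set against B3LYP-D3(BJ)/def2-SVP, PBE0-D3(BJ)/def2-SVP//B3LYP-D3(BJ)/def2-SVP moves the barrier, counted from the separated molecules, by 0.0 kcal/mol: the two values count as about the same; both barriers are in electronic energy in the gas phase.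

Last comes the medium. For acetonitrile, at B3LYP-D3(BJ)/def2-SVP, in electronic energy, a conductor-like polarizable continuum model of acetonitrile in place of the gas phase moves the barrier, counted from the separated molecules, by 0.9 kcal/mol: the two values count as about the same, and at B3LYP-D3(BJ)/def2-SVP, in electronic energy, the SMD (solvation model based on density) continuum model of acetonitrile in place of the gas phase moves the barrier, counted from the separated molecules, by 0.2 kcal/mol: the two values count as about the same. For toluene, at B3LYP-D3(BJ)/def2-SVP, in electronic energy, a conductor-like polarizable continuum model of toluene in place of the gas phase moves the barrier, counted from the separated molecules, by 0.6 kcal/mol: the two values count as about the same, and at B3LYP-D3(BJ)/def2-SVP, in electronic energy, the SMD (solvation model based on density) continuum model of toluene in place of the gas phase moves the barrier, counted from the separated molecules, by 0.4 kcal/mol: the two values count as about the same.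

Where does the step lead? The path closes with a reaction energy that comes to -28.9 kcal/mol between the minima at the two ends of the path, in electronic energy at ωB97M-V/def2-TZVP//B3LYP-D3(BJ)/def2-SVP in the gas phase. The geometry level supplies a reaction energy that comes to -24.9 kcal/mol between the minima at the two ends of the path, in electronic energy at B3LYP-D3(BJ)/def2-SVP in the gas phase. The calculation also holds a reaction energy that comes to -33.7 kcal/mol between the separate, relaxed molecules of the two sides, in electronic energy at ωB97M-V/def2-TZVP//B3LYP-D3(BJ)/def2-SVP in the gas phase. The blind forecast of -28.0 kcal/mol for the reaction energy in electronic energy between the separate, relaxed molecules of the two sides at ωB97M-V/def2-TZVP//B3LYP-D3(BJ)/def2-SVP in the gas phase turned out 5.7 kcal/mol too high.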